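`O=C[C@H:2]1[CH2:3][C:8](c2ccccc2)=[N:1]1>>O=C/[CH:2]=[N:1]/[C:8](c1ccccc1)=[CH2:3]`

`Cl[C@H:2]1[CH2:3][C:8](c2ccccc2)=[N:1]1>>Cl/[CH:2]=[N:1]/[C:8](c1ccccc1)=[CH2:3]`

As drawn, from left to right, either reaction is a four-electron ring opening of a 1-azetine.

Common to the formyl member and the chloro member are the ring, the phenyl group and the bonds that change. Each reactant is a four-membered ring of one nitrogen and three carbons, and the ring holds one carbon-nitrogen double bond. Going round the ring, N1 is double-bonded to C8, C8 is singly bonded to the methylene carbon C3, C3 to C2, and C2 back to N1. The phenyl group stands on C8. One bond breaks in each reaction: C3-C2, which joins the methylene carbon to the ring carbon opposite C8. In the same step C3-C8 rises to a double bond, N1-C2 rises to a double bond, and C8-N1 drops to a single bond. The one group that is changed stands on C2, an atom of the breaking bond: a formyl group in the formyl member, a chlorine atom in the chloro member. C2 also carries one hydrogen. Each product is an open chain in which C8 bears the phenyl group, a terminal methylene C3 and N1. N1 is double-bonded to C2, and the changed group stays on C2, drawn across that double bond from C8.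

Both members' barriers are counted from the reactant at its lowest located minimum; a gap is called only where it is larger than 1.0 kcal/mol; each structure is the one optimised at B3LYP-D3(BJ)/def2-SVP, whatever the level of its energy; the barriers are told in electronic energy, in the gas phase.

For the formyl member the barrier at B3LYP-D3(BJ)/def2-SVP is 31.8 kcal/mol, for the chloro member it is 29.7 kcal/mol; the gap is 2.1 kcal/mol, and the lower barrier is the chloro member's.

At B3LYP-D3(BJ)/def2-TZVP, the formyl member has a barrier of 30.4 kcal/mol and the chloro member one of 29.2 kcal/mol, a gap of 1.2 kcal/mol with the chloro member as the lower.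

Between B3LYP-D3(BJ)/def2-SVP and B3LYP-D3(BJ)/def2-TZVP the two barriers move by -1.4 kcal/mol (the formyl member) and -0.5 kcal/mol (the chloro member); the gap between the two, counted as the chloro member's barrier less the formyl member's, changes from -2.1 kcal/mol to -1.2 kcal/mol, by 0.9 kcal/mol.

Across 399 counted pairs of 336 reactions in this class, a barrier's move has a median size of 1.3 kcal/mol, a gap's move one of 0.3 kcal/mol, and eight of ten gaps move by no more than 1.0 kcal/mol; the order that is called at B3LYP-D3(BJ)/def2-SVP, in 266 pairs, stands at B3LYP-D3(BJ)/def2-TZVP in 243, is turned round in none and is too close to call in 23; this pair is one of those counted.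

With a further pair of the class in view, what the gap is at B3LYP-D3(BJ)/def2-SVP serves as the estimate at B3LYP-D3(BJ)/def2-TZVP, and 1.0 kcal/mol is what eight of ten keep within; a barrier by itself moves by 1.3 kcal/mol in the median, at least twice as far as a gap (0.3 kcal/mol); what is counted is how the change of level carries through a pair, not the error of either level.

Here the gap moves by 0.9 kcal/mol and so lies within the 1.0 kcal/mol that eight of ten keep; the chloro member has the lower barrier at B3LYP-D3(BJ)/def2-SVP and at B3LYP-D3(BJ)/def2-TZVP alike: the order holds.

How often such an estimate holds was counted on some computed cases of the class; for further cases it may hold less often.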